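`[H]/[N:9]=[CH:2]/[C:4]1(C)C(C)(C)N=[CH:7]1`

Notes to self on the ring expansion. N9-C7 forms and C4-C7 breaks, both in the same step. Alongside these, C4-C2 rises to a double bond and N9-C2 drops to a single bond.

The reactant is `[H]/[N:9]=[CH:2]/[C:4]1(C)C(C)(C)N=[CH:7]1`. It has a four-membered ring holding a carbon-nitrogen double bond at C7, and the ring carbon C4 carries a methyl group and the side chain made of C2 and N9. C2 is doubly bonded to N9, and N9 bears a hydrogen. The product is `CC1(C)N=[CH:7][NH:9][CH:2]=[C:4]1C`, a six-membered ring. Reading the labels: C7 lets go of C4 and ends up on N9, so the side-chain atoms C2 and N9 are inserted between C4 and C7. N9 keeps its hydrogen throughout. At the saddle point the reacting atoms C4, C2, N9 and C7 form a ring of four atoms.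

The whole step, for reference: `[H]/[N:9]=[CH:2]/[C:4]1(C)C(C)(C)N=[CH:7]1>>CC1(C)N=[CH:7][NH:9][CH:2]=[C:4]1C`.

All geometries, saddle point and the minima on both sides, were optimised at B3LYP-D3(BJ)/def2-SVP in the gas phase. The other levels are single points on those geometries.

Questions to keep open while reading on. How high is the barrier for moving C7 from carbon to nitrogen? What does opening the small ring give back in reaction energy? How far do these numbers differ from level to level?

Convention for the energies: what follows is electronic energy at B3LYP-D3(BJ)/def2-SVP in the gas phase wherever nothing else is named, with each barrier counted from the minimum at the reactant end of the path.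

For the geometry's own level, the calculation gives a barrier in electronic energy above the minimum at the reactant end of the path at B3LYP-D3(BJ)/def2-SVP in the gas phase that comes to 59.6 kcal/mol. Beside it stands a -34.0 kcal/mol reaction energy in electronic energy between the minima at the two ends of the path at B3LYP-D3(BJ)/def2-SVP in the gas phase.

Next, the same name with the dispersion term left off. The single points yield a barrier in electronic energy above the minimum at the reactant end of the path at B3LYP/def2-SVP//B3LYP-D3(BJ)/def2-SVP in the gas phase that comes to 60.1 kcal/mol. The reaction energy there is a -33.6 kcal/mol reaction energy in electronic energy between the minima at the two ends of the path at B3LYP/def2-SVP//B3LYP-D3(BJ)/def2-SVP in the gas phase. As for the shift, set against B3LYP-D3(BJ)/def2-SVP, B3LYP/def2-SVP//B3LYP-D3(BJ)/def2-SVP moves the barrier, counted from the minimum at the reactant end of the path, by 0.5 kcal/mol, which counts as about the same, both in electronic energy in the gas phase.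

Then the third level. Here the computed result is a barrier in electronic energy above the minimum at the reactant end of the path at ωB97M-V/def2-TZVP//B3LYP-D3(BJ)/def2-SVP in the gas phase that comes to 64.8 kcal/mol. With it comes a -29.0 kcal/mol reaction energy in electronic energy between the minima at the two ends of the path at ωB97M-V/def2-TZVP//B3LYP-D3(BJ)/def2-SVP in the gas phase. For the shift, set against B3LYP-D3(BJ)/def2-SVP, ωB97M-V/def2-TZVP//B3LYP-D3(BJ)/def2-SVP raises the barrier, counted from the minimum at the reactant end of the path, by 5.3 kcal/mol, both in electronic energy in the gas phase.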